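Exam question: which molecules stand on the two sides of this step, which bonds between which atoms are gone or new, and where does the step stand within its class?

In the drawing, `O=[c:8]1[o:6][c:7](-c2cccc(-c3ccc(F)cc3)c2)[n:5][s:9]1>>O=[C:8]=[O:6].Fc1ccc(-c2cccc([C:7]#[N+:5][S-:9])c2)cc1`, the ring carbon C7 bears an aryl group, a phenyl ring that carries a para-fluorophenyl group meta to C7, and the ring carbon C8 bears an exocyclic oxygen joined to it by a double bond.

As drawn, from left to right, this step is a loss of carbon dioxide from a 1,3,4-oxathiazol-2-one to a nitrile sulfide.

The left side is one uncharged molecule, built on a five-membered heterocycle. In that ring, the oxygen O6 links C7 to C8, the nitrogen N5 is bonded to C7, and the sulfur S9 links N5 to C8. C8 has only oxygen and sulfur as neighbours, whereas C7 has O6, N5 and the aryl group.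

The right side holds two separate molecules. One is carbon dioxide, made up of C8, O6 and the exocyclic oxygen, with C8 doubly bonded to each oxygen. The other is the nitrile sulfide, an open chain running from the aryl group through C7 and N5 to a terminal S9, with a formal positive charge on N5 and a formal negative charge on S9.

Two bonds break, and they open the ring at two places: C7-O6 is lost, and S9-C8 is lost. No pair of atoms that was apart on the left is bonded on the right. C8-O6, a single ring bond on the left, rises to a double bond. C7-N5, a ring bond on the left, is drawn as a triple bond on the right.

All energies are electronic energies in the gas phase; by reaction energy is meant the difference between the separate, relaxed molecules of the two sides; the two levels differ in how the energy is computed, not in the structures: the geometries are those of B3LYP-D3(BJ)/def2-SVP.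

From B3LYP/def2-SVP to B3LYP-D3(BJ)/def2-SVP this step's reaction energy goes from 9.8 kcal/mol to 14.8 kcal/mol; that is a shift of +5.0 kcal/mol.

Within the class, over 261 counted steps, the same change of level shifts the reaction energy by +4.8 kcal/mol in the median, by +4.5 kcal/mol to +5.3 kcal/mol in eight of ten; this step, one of those counted, lies inside that span.

As to a further step of the class, add 4.8 kcal/mol to its reaction energy at B3LYP/def2-SVP to estimate the one at B3LYP-D3(BJ)/def2-SVP, allowing 0.5 kcal/mol, as far as that span reaches from the median; what the margin covers is the shift's spread among the counted steps, not the error of either level.

Applied to this step, the rule turns 9.8 kcal/mol into 14.6 kcal/mol (plus 4.8 kcal/mol); the calculation at B3LYP-D3(BJ)/def2-SVP has 14.8 kcal/mol; the difference, 0.2 kcal/mol, is inside the margin.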